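Notes to self, for when the labels have faded: two new bonds to make, and the drawing comes ahead of everything else, since the labels mean nothing without it: `Cl[C:3]1=[CH:8][CH:7]=[CH:2]C1.CCC(=O)/[CH:6]=[CH:1]\C>>CCC(=O)[C@@H:6]1[C@@:3]2(Cl)C[C@H:2]([CH:7]=[CH:8]2)[C@@H:1]1C`.

C3-C6 forms and C2-C1 forms. No atom pair loses its bond entirely. C3-C8 drops to a single bond, C7-C2 drops to a single bond, and C6-C1 drops to a single bond. C8-C7 rises to a double bond.

Reading the partners: `Cl[C:3]1=[CH:8][CH:7]=[CH:2]C1` is a five-membered ring with chlorine on C3, and a methylene carbon joins C3 to C2. In `C/[CH:1]=[CH:6]\C(=O)CC`, C6 carries the propanoyl group and C1 carries a methyl group. In the product, C3, C6, C1, C2, C7 and C8 make up a six-membered ring, and that methylene carbon bridges C3 and C2.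

The step drawn here, read from left to right, is a Diels-Alder reaction.

At the transition state the reacting atoms form a ring of six atoms. The shape is endo, with the propanoyl group as the reference, and s-cis: the carbonyl oxygen lies on the same side of its bond to C6 as the double bond C6-C1.

Open questions. How high is this saddle point above the separated molecules? How far does that figure move when only the method changes and the structures stay fixed? What happens once a continuum solvent comes in? And where does the step end?

The convention for these notes: here the level is ωB97M-V/def2-TZVP//B3LYP-D3(BJ)/def2-SVP in the gas phase, energies are told in electronic energy and a barrier is measured from the separated molecules, save where something else is named.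

The climb comes out as a barrier of 13.6 kcal/mol above the separated molecules, in electronic energy at ωB97M-V/def2-TZVP//B3LYP-D3(BJ)/def2-SVP in the gas phase.

Now the methods side by side: keeping the structures of the saddle point and of the minima on both sides as B3LYP-D3(BJ)/def2-SVP gave them, the barrier in electronic energy above the separated molecules in the gas phase is 7.5 kcal/mol at B3LYP-D3(BJ)/def2-SVP, 20.5 kcal/mol at B3LYP/6-31G(d), 10.4 kcal/mol at M06-2X/6-31G(d) and 13.6 kcal/mol at ωB97M-V/def2-TZVP.

Two of these are worth writing down as shifts against the method that produced the structures. Taking the first, set against B3LYP-D3(BJ)/def2-SVP, B3LYP/6-31G(d)//B3LYP-D3(BJ)/def2-SVP raises the barrier, counted from the separated molecules, by 13.0 kcal/mol; both barriers are in electronic energy in the gas phase. Taking the second, set against B3LYP-D3(BJ)/def2-SVP, M06-2X/6-31G(d)//B3LYP-D3(BJ)/def2-SVP raises the barrier, counted from the separated molecules, by 2.9 kcal/mol; both barriers are in electronic energy in the gas phase.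

Continuum media come last, four cases, and I keep each one separate. To begin, going from the gas phase to a conductor-like polarizable continuum model of acetonitrile at B3LYP-D3(BJ)/def2-SVP, in electronic energy, moves the barrier, counted from the separated molecules, by 0.7 kcal/mol: the two values count as about the same. Next, going from the gas phase to the SMD (solvation model based on density) continuum model of acetonitrile at B3LYP-D3(BJ)/def2-SVP, in electronic energy, raises the barrier, counted from the separated molecules, by 1.9 kcal/mol. Then, going from the gas phase to a conductor-like polarizable continuum model of toluene at B3LYP-D3(BJ)/def2-SVP, in electronic energy, moves the barrier, counted from the separated molecules, by 0.4 kcal/mol: the two values count as about the same. Finally, going from the gas phase to the SMD (solvation model based on density) continuum model of toluene at B3LYP-D3(BJ)/def2-SVP, in electronic energy, raises the barrier, counted from the separated molecules, by 2.1 kcal/mol.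

Now the far end of the path.

The step shows a reaction energy that comes to -17.9 kcal/mol between the minima at the two ends of the path, in electronic energy at B3LYP-D3(BJ)/def2-SVP in the gas phase.

The step ends on a reaction energy that comes to -23.4 kcal/mol between the minima at the two ends of the path, in electronic energy at ωB97M-V/def2-TZVP//B3LYP-D3(BJ)/def2-SVP in the gas phase.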